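The forecaster saw the drawn reactant `CN(C=O)CC1CO1`, the product `CN1CC1COC=O`, the bonds that change and the method; no computed length, bond order or energy was available to it. From the labelled reaction `C[N:8](C[CH:2]1C[O:5]1)[CH:6]=O>>C[N:8]1C[CH:2]1C[O:5][CH:6]=O` anyone can read the task. N8 carries a methyl group, the formyl carbon C6 and a methylene group that leads to C2. C2 belongs to the three-membered ring that holds O5. In the product a new bond C2-N8 closes a three-membered ring with nitrogen in it, and C2-O5 is lost. O5 has a new bond C6-O5 to the formyl carbon, while N8-C6 is lost.

The forecaster reasoned that a four-centre exchange of this kind would be poorly aligned for overlap. It also reasoned that the amide bond would be costly to cleave and that the nitrogen would be a weak nucleophile, since its lone pair was thought to be delocalised into the formyl group. The barrier was therefore expected to exceed that of a simple intramolecular ring opening. The forecaster judged both exchanges of functional groups to be close to neutral in energy, and it reasoned that the saddle point should for that reason be central. The forecaster pictured the opening of the oxygen ring as the driving motion, so C2-O5 was expected to be substantially stretched at the saddle point. The stronger N8-C6 bond should, in the forecaster's view, be less elongated there, though still clearly stretched.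

The geometry comes first. In the optimised reactant the ring bond shows a C2-O5 distance of 1.42 Å at the reactant end of the path, and at the saddle point the calculation finds a C2-O5 distance of 2.22 Å at the transition state. The forecast of 1.95 Å for C2-O5 was 0.27 Å too short. The amide bond starts with an N8-C6 distance of 1.37 Å at the reactant end of the path, and the saddle point has an N8-C6 distance of 1.43 Å at the transition state. On this second length, the forecast of 1.80 Å for N8-C6 was 0.37 Å too long. The two new contacts stand at a C2-N8 distance of 1.90 Å and a C6-O5 distance of 2.38 Å.

How far has each bond come? For what follows, by bond order is meant the Wiberg bond order in the IAO basis, by charge the IAO charge, at B3LYP-D3(BJ)/def2-SVP. C2-O5 has covered 70% of the way to its product bond order at the transition state, and N8-C6 has covered 19% of the way to its product bond order. C2-N8 has covered 46% of the way to its product bond order, and C6-O5 has covered 15% of the way to its product bond order. Over the set, the four forming and breaking bonds have made 37% of their change in bond order on average. As to where the saddle point lies, the blind forecast that the transition state would be central does not hold: the saddle point is early.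

The energies remain. Their convention is stated once: the level is M06-2X/def2-TZVP//B3LYP-D3(BJ)/def2-SVP in the gas phase and the energies are given in electronic energy, unless something else is named; a barrier is counted from the minimum at the reactant end of the path. Between the two ends the computed path has a reaction energy of 5.1 kcal/mol in electronic energy between the minima at the two ends of the path at M06-2X/def2-TZVP//B3LYP-D3(BJ)/def2-SVP in the gas phase. At this level the reaction lies uphill of the near-neutral balance that the forecaster expected. Two further functionals were applied to the same geometries: on the geometries optimised at B3LYP-D3(BJ)/def2-SVP, the saddle point's and those of the minima on both sides, the barrier in electronic energy above the minimum at the reactant end of the path in the gas phase comes to 67.9 kcal/mol at B3LYP-D3(BJ)/def2-SVP, 70.0 kcal/mol at ωB97M-V/def2-TZVP and 73.2 kcal/mol at M06-2X/def2-TZVP. The blind forecast of 42.0 kcal/mol for the barrier in electronic energy above the minimum at the reactant end of the path at M06-2X/def2-TZVP//B3LYP-D3(BJ)/def2-SVP in the gas phase was 31.2 kcal/mol too low.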